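Two bonds have to be made in `CC[C:7]#[N+:8][CH2-:5].CC(C)/[CH:4]=[CH:6]\C>>CC[C:7]1=[N:8][CH2:5][C@@H:4](C(C)C)[C@H:6]1C`, C7-C6 and C5-C4, and C6-C4 drops to a single bond. The step drawn here, read from left to right, is a 1,3-dipolar cycloaddition of a nitrile ylide to an alkene. The nitrile ylide is a chain of three reacting atoms: C7 carries an ethyl group and is joined by a triple bond to N8, which bears the formal positive charge, and C5 is a methylene end on N8 with the formal negative charge. The alkene is open-chain and cis, with one hydrogen on each of its two double-bonded carbons; C4 bears an isopropyl group and C6 a methyl group. The product has a new five-membered ring made up of C7, N8, C5, C4 and C6, with a carbon-nitrogen double bond between C7 and N8. No formal charge remains in it, and C4 and C6 are neighbouring stereocentres.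

Gas phase, electronic energies, barriers from the separated molecules; the geometries come from B3LYP-D3(BJ)/def2-SVP. From M06-2X/def2-TZVP to ωB97M-V/def2-TZVP this step's barrier goes from 9.6 kcal/mol to 9.4 kcal/mol: by -0.2 kcal/mol. In its class, 250 steps computed alike, the same change comes to -0.2 kcal/mol in the median and to between -0.5 kcal/mol and +0.1 kcal/mol in eight of ten: this step lies inside that span. Little comes from the class's median move, -0.2 kcal/mol, so look to the allowance; for a next step of this class computed alike, add the class's median to its barrier at M06-2X/def2-TZVP and allow 0.3 kcal/mol either way for the barrier at ωB97M-V/def2-TZVP: it held in eight of ten or more of these steps. Left as they are, this step's two barriers are 0.2 kcal/mol apart; once the median is added the distance is 0.0 kcal/mol (the sum: 9.4 kcal/mol): within the allowance. This step is not among the 250 steps counted.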